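`C/[CH:9]=[CH:1]/CO.N#Cc1ccc([C:6](=[O:10])[O:8][OH:7])cc1`

How high is the barrier of the step below, and how does the number depend on the kind of energy and on the starting point of the count?

C9 carries a methyl group, C1 carries a hydroxymethyl group, and the C9-C1 double bond is drawn trans. In the other molecule O7 carries H7 and is bonded to O8. O8 is bonded to the carbonyl carbon C6, which also holds O10 and a benzene ring with a cyano group in the para position.

The step as drawn is `C/[CH:9]=[CH:1]/CO.N#Cc1ccc([C:6](=[O:10])[O:8][OH:7])cc1>>C[C@@H:9]1[C@@H:1](CO)[O:7]1.N#Cc1ccc([C:6]([OH:10])=[O:8])cc1`.

The step drawn here, read from left to right, is an epoxidation of an alkene by a peracid (the Prilezhaev reaction).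

C9-O7, C1-O7 and H7-O10 form, while O7-H7 and O7-O8 break. C9-C1 drops to a single bond, C6-O10 drops to a single bond, and O8-C6 rises to a double bond. The product side shows a three-membered ring of two carbons and one oxygen.

The forecaster reasoned that the methyl group should donate mildly. The hydroxymethyl group should partly cancel that by a slight inductive pull. The cyano group was expected to make the outer peroxide oxygen more electrophilic and to lower the barrier. The forecaster expected a negative reaction energy, since a weak oxygen-oxygen bond and a carbon-carbon pi bond would give way to two strong carbon-oxygen single bonds and a carboxylic acid. The new ring should offset only part of that gain.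

For the numbers that follow, here the level is ωB97M-V/def2-TZVP//B3LYP-D3(BJ)/def2-SVP in the gas phase, energies are told in electronic energy and a barrier is measured from the separated molecules, save where something else is named. The calculation gives a barrier of 16.6 kcal/mol above the separated molecules, in electronic energy at ωB97M-V/def2-TZVP//B3LYP-D3(BJ)/def2-SVP in the gas phase. The blind forecast of 15.0 kcal/mol for the barrier in electronic energy above the separated molecules at ωB97M-V/def2-TZVP//B3LYP-D3(BJ)/def2-SVP in the gas phase came out 1.6 kcal/mol too low, which counts as a hit.

Next on the ladder of energies comes a barrier of 16.6 kcal/mol above the separated molecules, in electronic energy with zero-point energy at ωB97M-V/def2-TZVP//B3LYP-D3(BJ)/def2-SVP in the gas phase. The enthalpy of activation is the heat content of the saddle point minus that of the starting molecules, with electronic energy, zero-point energy and thermal motion all counted. For this quantity the step has a barrier of 16.5 kcal/mol above the separated molecules, in enthalpy at ωB97M-V/def2-TZVP//B3LYP-D3(BJ)/def2-SVP in the gas phase.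

The first free-energy figure is a barrier of 27.9 kcal/mol above the separated molecules, in free energy (harmonic, 1 atm) at ωB97M-V/def2-TZVP//B3LYP-D3(BJ)/def2-SVP in the gas phase. As a shift, the barrier, counted from the separated molecules, rises by 11.3 kcal/mol when free energy (harmonic, 1 atm) takes the place of electronic energy at B3LYP-D3(BJ)/def2-SVP in the gas phase. Treating the low modes after Grimme brings a barrier of 29.6 kcal/mol above the separated molecules, in free energy (low modes after Grimme, 1 atm) at ωB97M-V/def2-TZVP//B3LYP-D3(BJ)/def2-SVP in the gas phase. A change of standard state brings a barrier of 26.0 kcal/mol above the separated molecules, in free energy (harmonic, 1 M) at ωB97M-V/def2-TZVP//B3LYP-D3(BJ)/def2-SVP in the gas phase and a barrier of 27.7 kcal/mol above the separated molecules, in free energy (low modes after Grimme, 1 M) at ωB97M-V/def2-TZVP//B3LYP-D3(BJ)/def2-SVP in the gas phase.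

Up to here every count started from the separated molecules. The other zero is the minimum that the two partners form at the reactant end of the path. From there the calculation finds a barrier of 23.1 kcal/mol above the complex of the two partners, in electronic energy at ωB97M-V/def2-TZVP//B3LYP-D3(BJ)/def2-SVP in the gas phase. The same zero carries a barrier of 22.8 kcal/mol above the complex of the two partners, in free energy (low modes after Grimme, 1 atm) at ωB97M-V/def2-TZVP//B3LYP-D3(BJ)/def2-SVP in the gas phase. Counted from the complex of the two partners the barrier in electronic energy at B3LYP-D3(BJ)/def2-SVP in the gas phase is 10.0 kcal/mol higher than counted from the separated molecules. Keep basis-set superposition in mind: with a double-zeta basis, partners that sit close use each other's basis functions, so the complex and the saddle point both come out a few kcal/mol too low relative to the separated molecules.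

The step ends in a reaction energy that comes to -63.2 kcal/mol between the minima at the two ends of the path, in electronic energy at ωB97M-V/def2-TZVP//B3LYP-D3(BJ)/def2-SVP in the gas phase. It also has a reaction energy that comes to -64.1 kcal/mol between the minima at the two ends of the path, in electronic energy at B3LYP-D3(BJ)/def2-SVP in the gas phase. It delivers a reaction energy that comes to -55.5 kcal/mol between the separate, relaxed molecules of the two sides, in electronic energy at ωB97M-V/def2-TZVP//B3LYP-D3(BJ)/def2-SVP in the gas phase. The blind forecast of -50.0 kcal/mol for the reaction energy in electronic energy between the separate, relaxed molecules of the two sides at ωB97M-V/def2-TZVP//B3LYP-D3(BJ)/def2-SVP in the gas phase came out 5.5 kcal/mol too high.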